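The question is which bonds change in this step, how much its barrier depends on the kind of calculation, and what to allow for on a next step of its class.

In the step `N[c:9]1o[cH:8][cH:6][cH:4]1>>N[C@@:9]12O[C@@H:8]1[CH:6]=[CH:4]2`, as drawn, the amino group sits on C9, the ring oxygen is bonded to both C9 and C8, and C8, C6 and C4 each carry one hydrogen. What is called its class here: steps of two public data sets, computed anew, whose bonds form, break and change in order between the same elements and in the same pattern as this one's.

The reactant is a neutral furan with one substituent, and its ring has five atoms. The amino group stands on a ring carbon next to the oxygen, and its nitrogen carries two hydrogens. The other carbon next to the oxygen, C8, carries hydrogen. Written with localised bonds, the ring has C9-C4 and C8-C6 as its double bonds, with the single bond C4-C6 between them. C9 and C8 lie on either side of the oxygen and have no bond to each other.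

One molecule goes in and one isomer comes out. C9-C8 forms, a new bond across the ring. C9-C4 drops to a single bond, C8-C6 drops to a single bond, and C4-C6 rises to a double bond. No bond breaks as drawn, and the oxygen keeps both of its bonds to carbon.

The product is bicyclic: a three-membered ring holding the oxygen shares one bond with a four-membered carbon ring. That shared bond is C9-C8. C9 now bears the amino group and four-coordinate carbon replaces its former ring double bond, while C8 keeps its hydrogen; both are drawn as stereocentres. The four-membered ring holds the new double bond, C4-C6.

Geometries from B3LYP-D3(BJ)/def2-SVP; on them electronic energies in the gas phase, barriers from the minimum at the reactant end of the path. Between M06-2X/def2-TZVP and ωB97M-V/def2-TZVP this step's barrier moves by -0.9 kcal/mol: from 89.6 kcal/mol to 88.7 kcal/mol. Eight of ten of the 59 steps of its class computed alike show a move between -2.1 kcal/mol and -0.6 kcal/mol, with a median of -1.2 kcal/mol: this step lies inside that span. What to allow for on a next step of this class computed alike: 0.9 kcal/mol around the barrier at M06-2X/def2-TZVP with the class's median added, as in eight of ten or more of these steps. On this step itself 89.6 kcal/mol with the median added gives 88.4 kcal/mol, 0.3 kcal/mol from the 88.7 kcal/mol at ωB97M-V/def2-TZVP: within that allowance; with nothing added the two barriers lie 0.9 kcal/mol apart; this step is itself among the 59 steps counted.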